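`O=C1CC[N+:2](=[CH2:9])[N-:7]1.CO/[CH:6]=[CH:4]/C>>CO[C@H:6]1[N:7]2C(=O)CC[N:2]2[CH2:9][C@@H:4]1C`

`O=C1CC[N+:2](=[CH2:9])[N-:7]1.C/[CH:4]=[CH:6]/C>>C[C@H:4]1[CH2:9][N:2]2CCC(=O)[N:7]2[C@@H:6]1C`

Each of the two reactions drawn here, read from left to right, is a 1,3-dipolar cycloaddition of an azomethine imine to an alkene.

The two structures differ at one position: C6 of the alkene bears a methoxy group, attached through its oxygen, in the methoxy member and a methyl group in the methyl member. The azomethine imine is the same molecule in both reactions. It is built on a five-membered ring of two adjacent nitrogens, a carbonyl carbon and two methylene carbons. N7, bonded to the carbonyl carbon, carries the formal negative charge. N2 carries the formal positive charge and a double bond to the exocyclic methylene carbon C9. In the alkene, C4 and C6 are the doubly bonded carbons, and C4 bears a methyl group in both members. In each reaction two bonds form: C9-C4 and N7-C6. C9-N2 drops to a single bond, and C4-C6 drops to a single bond. C6, the atom that carries the changed group, is thus itself an atom that gains a bond. Each product is neutral and holds two five-membered rings that share a nitrogen-nitrogen bond. The new ring runs through N2, C9, C4, C6 and N7, and it keeps the methyl group on C4 and the changed group on C6.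

The numbers compared are electronic energies at B3LYP-D3(BJ)/def2-SVP; gaps of 1.0 kcal/mol or less are left uncalled; the geometries come from the gas phase for both media; both members' barriers are counted from the separated molecules. Where a member can go endo or exo, its exo transition state is the one taken; the endo paths are not compared here. Endo and exo go by the alkene's methyl group here, and not by the group that is varied.

For the methoxy member the barrier in the gas phase is 4.5 kcal/mol, for the methyl member it is 6.9 kcal/mol; between the two lies a gap of 2.4 kcal/mol, the methoxy member being the lower.

In a conductor-like polarizable continuum model of acetonitrile the calculation gives 9.3 kcal/mol for the methoxy member and 10.9 kcal/mol for the methyl member; between the two lies a gap of 1.6 kcal/mol, the methoxy member being the lower.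

The barriers move by +4.8 kcal/mol for the methoxy member and by +4.0 kcal/mol for the methyl member between the gas phase and the conductor-like model of acetonitrile: the gap (the methyl member's barrier less the methoxy member's) goes from +2.4 kcal/mol to +1.6 kcal/mol and so moves by 0.8 kcal/mol.

Over 105 counted pairs, made of 134 reactions of this class, a gap moves by 0.8 kcal/mol in the median where a barrier moves by 4.1 kcal/mol (sizes alone), and by 1.4 kcal/mol or less in eight pairs of ten; of the 79 pairs whose gap is called in the gas phase, the order in the conductor-like model of acetonitrile is the same in 64, the reverse in none and too close to call in 15; this pair is among those counted.

Turning to a further pair of the class, carry the gap over from the gas phase to the conductor-like model of acetonitrile unchanged and allow 1.4 kcal/mol, which covers eight cases of ten; against a gap's 0.8 kcal/mol, a barrier's own median move is 4.1 kcal/mol: twice as much or more; the 1.4 kcal/mol comes from the spread of the gaps' moves and says nothing of the error of the continuum model.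

This pair's gap moves by 0.8 kcal/mol, within the allowance of 1.4 kcal/mol; and the order stands: the lower barrier is the methoxy member's in the gas phase and in the conductor-like model of acetonitrile.

How often such an estimate holds was counted on some computed cases of the class; for further cases it may hold less often.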